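`CC/[N:7]=[CH:6]/[CH:9]=[C:5](/C)[O:1][SiH:8](C)C>>CC[N:7](/[CH:6]=[CH:9]\[C:5](C)=[O:1])[SiH:8](C)C`

`C/[C:5](=[CH:9]/[CH:6]=[N:7]/C(F)(F)F)[O:1][SiH:8](C)C>>C[C:5](/[CH:9]=[CH:6]\[N:7](C(F)(F)F)[SiH:8](C)C)=[O:1]`

The pair shown is made of two reactions of a single class: from left to right as drawn, a 1,5-shift of a silyl group from oxygen to nitrogen each time.

Both reactions rest on one chain of five atoms, O1, C5, C9, C6 and N7, with a methyl group on C5 and a dimethylsilyl group whose silicon is Si8. On the left-hand side of each reaction stands an imine joined to a silyl enol ether, with Si8 on O1. On the right-hand side stands a ketone with Si8 on N7. The new bond on the right-hand side is N7-Si8, and O1-Si8 is lost. C5-O1 rises to a double bond, and C6-C9 rises to a double bond. C9-C5 drops to a single bond, and N7-C6 drops to a single bond. The one group changed from member to member sits on N7: the ethyl member has an ethyl group there, the trifluoromethyl member a trifluoromethyl group. On the left-hand side and on the right-hand side alike, it is bonded directly to N7, an atom whose bonds change.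

What is compared throughout is the electronic reaction energy at B3LYP-D3(BJ)/def2-SVP; reactants and products keep their gas-phase structures, and the solvent model is applied to these in a single-point calculation; two reaction energies within 1.0 kcal/mol of each other are too close to call; otherwise the more negative one is named as the lower; right-hand side less left-hand side, taken between the reactant and the product, each at its lowest located minimum: that is either member's reaction energy.

In the gas phase the ethyl member shows a reaction energy of -2.1 kcal/mol, the trifluoromethyl member one of 2.1 kcal/mol; the two differ by 4.2 kcal/mol, with the ethyl member the lower.

In a conductor-like polarizable continuum model of acetonitrile, -3.6 kcal/mol is computed as the reaction energy of the ethyl member, 2.0 kcal/mol as that of the trifluoromethyl member; the ethyl member's reaction energy is the lower of the two, by 5.6 kcal/mol.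

Subtracting the ethyl member's reaction energy from the trifluoromethyl member's gives the energy of a formal exchange: the trifluoromethyl member's reaction forwards, the ethyl member's backwards.

Between the gas phase and the conductor-like model of acetonitrile the shifts in reaction energy are -1.5 kcal/mol for the ethyl member, -0.1 kcal/mol for the trifluoromethyl member; the difference between the two changes by 1.4 kcal/mol, from +4.2 kcal/mol to +5.6 kcal/mol.

Within the class (32 counted pairs from 35 reactions), one reaction energy shifts by 1.1 kcal/mol and a pair's difference by 0.7 kcal/mol (median sizes); in eight pairs out of ten the difference changes by 1.5 kcal/mol at most; for the 20 pairs that can be ranked in the gas phase, the ranking in the conductor-like model of acetonitrile is the same in 17, reversed in none and too close to call in 3; this pair was itself counted.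

For a pair of the class that was not counted, the difference in the gas phase serves as the estimate in the conductor-like model of acetonitrile, to within 1.5 kcal/mol eight times out of ten; of the 20 ranked pairs the ranking survives in 17; one reaction energy alone shifts by 1.1 kcal/mol in the median, more than the 0.7 kcal/mol of a difference but short of double; whether the continuum model is right in itself, these counts do not say.

Carried over unchanged, this pair's difference would be off by 1.4 kcal/mol, within the 1.5 kcal/mol allowed; and the ethyl member keeps the lower reaction energy from the gas phase to the conductor-like model of acetonitrile.

How often such an estimate holds was counted on some computed cases of the class; for further cases it may hold less often.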